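Groups at the reacting atoms, read straight off the drawing: `C=CC[N+:4](=[CH2:2])[O-:6].N#CC[CH:1]=[CH2:8]>>C=CC[N:4]1[CH2:2][CH2:8][C@H:1](CC#N)[O:6]1`. N4 carries an allyl group, a positive formal charge, a double bond to C2 and a single bond to O6, and O6 carries the negative formal charge. C2 is a bare methylene end, with two hydrogens and nothing else on it. In the other molecule, C8 is also a methylene end, double-bonded to C1, and C1 bears one hydrogen and a cyanomethyl group, so the cyano group stands one carbon away from the reacting atom. The step drawn here, read from left to right, is a 1,3-dipolar cycloaddition of a nitrone to an alkene.

The left molecule brings three reacting atoms in a row, C2, N4 and O6, and the right molecule brings two, C8 and C1. Two bonds form. C2-C8 is the new bond between the two methylene ends, and O6-C1 is the new bond from the oxygen to the carbon with the cyanomethyl group. C2-N4 drops to a single bond, and C8-C1 drops to a single bond. N4 and O6 stay joined. New in the product `C=CC[N:4]1[CH2:2][CH2:8][C@H:1](CC#N)[O:6]1` is a saturated five-membered ring of N4, C2, C8, C1 and O6, with nitrogen and oxygen as neighbours. N4 and O6 now carry no formal charge, and C1 is a stereocentre, drawn with one configuration, bearing O6, one hydrogen and the cyanomethyl group. The allyl double bond on N4 and the cyano group are drawn the same on both sides of the arrow. At the saddle point the reacting atoms form a ring of five atoms, and the shape is endo.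

Electronic energies in the gas phase, barriers from the separated molecules; both levels on geometries from B3LYP-D3(BJ)/def2-SVP. The barrier of this step: 10.4 kcal/mol at M06-2X/def2-TZVP; 9.6 kcal/mol at ωB97M-V/def2-TZVP; the move, -0.8 kcal/mol. Eight of ten of the 299 steps of its class computed alike show a move between -1.3 kcal/mol and -0.2 kcal/mol, with a median of -0.7 kcal/mol: this step lies inside that span. Add the class's median to a barrier at M06-2X/def2-TZVP: in eight of ten or more of these steps the sum lay within 0.6 kcal/mol of the barrier at ωB97M-V/def2-TZVP; on a next step of the class allow for as much. Tried on this step: 9.7 kcal/mol expected, 9.6 kcal/mol found at ωB97M-V/def2-TZVP: off by 0.1 kcal/mol, inside the allowance.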